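The step is drawn as `c1csc([C:8]#[N+:1][O-:7])c1.C[C:3]#[C:2]C(F)(F)F>>C[c:3]1[c:8](-c2cccs2)[n:1][o:7][c:2]1C(F)(F)F`. On one side, C8 carries a thiophene ring, attached through the ring carbon next to sulfur, and is joined to N1, which in turn is joined to O7; N1 bears the formal positive charge and O7 the formal negative charge. On the other side, the triple bond C3-C2 has a methyl group on C3 and a trifluoromethyl group on C2. As drawn, from left to right, this step is a 1,3-dipolar cycloaddition of a nitrile oxide to an alkyne. The two new bonds are C8-C3 and O7-C2. The drawn product holds a five-membered ring made up of C3, C8, N1, O7 and C2. The methyl group stays on C3, beside the carbon C8 with its thiophene ring, and the trifluoromethyl group stays on C2, beside O7.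

How high is the barrier to this step? Which number is meant when that barrier is quoted, and how far apart do the possible numbers lie for one and the same saddle point? Energies are given in electronic energy at ωB97M-V/def2-TZVP//B3LYP-D3(BJ)/def2-SVP in the gas phase and a barrier is counted from the separated molecules, unless something else is named. For this step the calculation finds a barrier of 14.5 kcal/mol in electronic energy above the separated molecules at ωB97M-V/def2-TZVP//B3LYP-D3(BJ)/def2-SVP in the gas phase.

The next question is what each kind of energy makes of this saddle point. With zero-point energy included, the step has a barrier of 15.1 kcal/mol in electronic energy with zero-point energy above the separated molecules at ωB97M-V/def2-TZVP//B3LYP-D3(BJ)/def2-SVP in the gas phase. Enthalpy gives a barrier of 14.8 kcal/mol in enthalpy above the separated molecules at ωB97M-V/def2-TZVP//B3LYP-D3(BJ)/def2-SVP in the gas phase. The free energy of activation is the difference in Gibbs free energy between the transition state and the separated reactants, the quantity that enters the rate constant of transition-state theory. The harmonic treatment places the step at a barrier of 27.2 kcal/mol in free energy (harmonic, 1 atm) above the separated molecules at ωB97M-V/def2-TZVP//B3LYP-D3(BJ)/def2-SVP in the gas phase. A change of standard state gives a barrier of 25.3 kcal/mol in free energy (harmonic, 1 M) above the separated molecules at ωB97M-V/def2-TZVP//B3LYP-D3(BJ)/def2-SVP in the gas phase. Treating the low modes after Grimme gives a barrier of 28.4 kcal/mol in free energy (low modes after Grimme, 1 atm) above the separated molecules at ωB97M-V/def2-TZVP//B3LYP-D3(BJ)/def2-SVP in the gas phase. With that treatment and the changed standard state in place, the calculation arrives at a barrier of 26.6 kcal/mol in free energy (low modes after Grimme, 1 M) above the separated molecules at ωB97M-V/def2-TZVP//B3LYP-D3(BJ)/def2-SVP in the gas phase. The same move can also be made at the level of the geometries: going from electronic energy to free energy (low modes after Grimme, 1 M) at B3LYP-D3(BJ)/def2-SVP in the gas phase raises the barrier, counted from the separated molecules, by 12.1 kcal/mol.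

What happens when the kind of energy stays electronic, the geometries stay fixed and only the level changes? The barrier in electronic energy above the separated molecules in the gas phase, always with the saddle point and the minima on both sides as optimised at B3LYP-D3(BJ)/def2-SVP, comes to 10.9 kcal/mol at B3LYP-D3(BJ)/def2-SVP, 16.8 kcal/mol at B3LYP/6-31G(d), 13.8 kcal/mol at B3LYP-D3(BJ)/def2-TZVP, 13.9 kcal/mol at M06-2X/6-31G(d) and 14.5 kcal/mol at ωB97M-V/def2-TZVP. Three of these levels can be set against the level of the geometries. With B3LYP-D3(BJ)/def2-SVP as the reference, B3LYP/6-31G(d)//B3LYP-D3(BJ)/def2-SVP gives a barrier, counted from the separated molecules, that is 5.9 kcal/mol higher, in electronic energy in the gas phase. Likewise, with B3LYP-D3(BJ)/def2-SVP as the reference, B3LYP-D3(BJ)/def2-TZVP//B3LYP-D3(BJ)/def2-SVP gives a barrier, counted from the separated molecules, that is 2.9 kcal/mol higher, in electronic energy in the gas phase. In the same way, with B3LYP-D3(BJ)/def2-SVP as the reference, M06-2X/6-31G(d)//B3LYP-D3(BJ)/def2-SVP gives a barrier, counted from the separated molecules, that is 3.0 kcal/mol higher, in electronic energy in the gas phase.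

Where does the step lead? The path has a -72.5 kcal/mol reaction energy in electronic energy between the minima at the two ends of the path at B3LYP-D3(BJ)/def2-SVP in the gas phase. The step shows a -78.7 kcal/mol reaction energy in electronic energy between the minima at the two ends of the path at ωB97M-V/def2-TZVP//B3LYP-D3(BJ)/def2-SVP in the gas phase.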